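What happens when this furan meets this ketone, and how high is the barrier?

Take the reaction as drawn: `Br[c:6]1[cH:8][cH:5]o[cH:9]1.CC(=O)[C:3](C)=[CH2:7]>>CC(=O)[C@:3]1(C)[C@@H:5]2O[C@@H:9]([C:6](Br)=[CH:8]2)[CH2:7]1`. In the furan `Br[c:6]1[cH:8][cH:5]o[cH:9]1`, the ring oxygen joins C5 and C9, and each of these two carbons bears one hydrogen. The bromine sits on C6, next to C9, while C8 bears a hydrogen and stands next to C5. In the ketone `[CH2:7]=[C:3](C)C(C)=O`, C3 bears an acetyl group and a methyl group, and C7 is the methylene end of the C3-C7 double bond.

The step drawn here, read from left to right, is a Diels-Alder reaction.

Two bonds form. The new bond C5-C3 joins the furan carbon next to C8 to the carbon with the acetyl and methyl groups. The new bond C9-C7 joins the furan carbon next to the bromine-bearing C6 to the methylene end. C3-C7 drops to a single bond, C5-C8 drops to a single bond, C6-C9 drops to a single bond, and C8-C6 rises to a double bond. The product `CC(=O)[C@@:3]1(C)[CH2:7][C@H:9]2O[C@@H:5]1[CH:8]=[C:6]2Br` holds a new six-membered carbon ring with the oxygen as a bridge between C5 and C9, and its alkene carbon C6 bears the bromine.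

One level throughout, B3LYP-D3(BJ)/def2-SVP, geometries and harmonic frequencies included; 298.15 K, ideal gases at 1 atm each; in this class two molecules meet at the saddle point; each barrier is taken from the separated molecules. From electronic to Gibbs free energy a barrier adds three changes: zero-point energy, thermal enthalpy, and entropy times minus the temperature. This step's barrier goes from 14.7 kcal/mol in electronic energy to 29.6 kcal/mol in free energy: by +14.9 kcal/mol. By itself the entropy term is +14.2 kcal/mol: two molecules that moved freely are one unit at the saddle point, and that motion is now vibration. 3,917 steps counted for the class: a median correction of +15.0 kcal/mol, four in five between +14.2 kcal/mol and +15.8 kcal/mol; this step's correction lies inside that range. To estimate a further step of this class, add 15.0 kcal/mol to its electronic barrier and expect to be within 0.8 kcal/mol, as for at least four in five counted steps. Here: 29.7 kcal/mol by the sum, 29.6 kcal/mol by the calculation: 0.1 kcal/mol apart, inside the margin.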